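A student asks: when people quote "the barrier" for this azide and this alkene, which number do they mean?

Let us begin with the step as drawn: `CC[N:8]=[N+:9]=[N-:3].N#CC[CH:1]=[CH2:6]>>CC[N:8]1[N:9]=[N:3][C@H:1](CC#N)[CH2:6]1`. N8, at one end of the azide, carries the ethyl group, N9 stands in the middle, and N3 at the other end carries no group. C6 is the bare methylene end of the alkene. C1 carries the cyanomethyl group, which puts the cyano group one methylene away from the double bond. Two bonds form, N8-C6 and N3-C1. C6-C1 drops to a single bond, and so does N8-N9. The product is a ring of five atoms.

The step drawn here, read from left to right, is a 1,3-dipolar cycloaddition of an azide to an alkene.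

The forecaster reasoned that the cyano group stood too far away to help the alkene much. The forecaster judged the alkyl azide a poor dipole and the alkene a poor partner for it. It expected the barrier to climb further as the linear azide bent. It also expected the ethyl group to add to the barrier as it met the incoming alkene. For the reaction energy the forecaster reasoned that two pi bonds would give way to two new sigma bonds. It expected the weak nitrogen-nitrogen single bond to temper that gain, but it still expected an exothermic step.

Now we need a convention. What follows is electronic energy at ωB97M-V/def2-TZVP on geometries from B3LYP-D3(BJ)/def2-SVP in the gas phase, with each barrier counted from the separated molecules, wherever nothing else is named. The plain answer to your question is a barrier of 17.2 kcal/mol above the separated molecules, in electronic energy at ωB97M-V/def2-TZVP//B3LYP-D3(BJ)/def2-SVP in the gas phase. The blind forecast of 24.0 kcal/mol for the barrier in electronic energy above the separated molecules at ωB97M-V/def2-TZVP//B3LYP-D3(BJ)/def2-SVP in the gas phase was 6.8 kcal/mol too high.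

The same saddle point carries other numbers too. Zero-point energy gives a barrier of 18.5 kcal/mol above the separated molecules, in electronic energy with zero-point energy at ωB97M-V/def2-TZVP//B3LYP-D3(BJ)/def2-SVP in the gas phase. The enthalpy of activation is the difference in enthalpy between the transition state and the reactants, which adds vibrational and thermal energy to the electronic energy. Here the calculation has a barrier of 17.8 kcal/mol above the separated molecules, in enthalpy at ωB97M-V/def2-TZVP//B3LYP-D3(BJ)/def2-SVP in the gas phase. Free energy comes next, with a barrier of 31.4 kcal/mol above the separated molecules, in free energy (harmonic, 1 atm) at ωB97M-V/def2-TZVP//B3LYP-D3(BJ)/def2-SVP in the gas phase. A different treatment of the low modes leads to a barrier of 31.9 kcal/mol above the separated molecules, in free energy (low modes after Grimme, 1 atm) at ωB97M-V/def2-TZVP//B3LYP-D3(BJ)/def2-SVP in the gas phase. A change of standard state then leads to a barrier of 30.0 kcal/mol above the separated molecules, in free energy (low modes after Grimme, 1 M) at ωB97M-V/def2-TZVP//B3LYP-D3(BJ)/def2-SVP in the gas phase.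

So far every count began at the separated molecules. The two partners can also sit together as a complex, the minimum at the reactant end of the path, and the count can begin there. From that minimum the step has a barrier of 21.8 kcal/mol above the complex of the two partners, in electronic energy at ωB97M-V/def2-TZVP//B3LYP-D3(BJ)/def2-SVP in the gas phase. Counted from the complex of the two partners the barrier in electronic energy at B3LYP-D3(BJ)/def2-SVP in the gas phase is 6.9 kcal/mol higher than counted from the separated molecules. Keep basis-set superposition in mind: with a double-zeta basis, partners that sit close use each other's basis functions, so the complex and the saddle point both come out a few kcal/mol too low relative to the separated molecules.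

Now for where the step leads. The geometry level finds a reaction energy of -23.0 kcal/mol between the minima at the two ends of the path, in electronic energy at B3LYP-D3(BJ)/def2-SVP in the gas phase. The path has a reaction energy of -27.1 kcal/mol between the minima at the two ends of the path, in electronic energy at ωB97M-V/def2-TZVP//B3LYP-D3(BJ)/def2-SVP in the gas phase. The full reaction has a reaction energy of -31.7 kcal/mol between the separate, relaxed molecules of the two sides, in electronic energy at ωB97M-V/def2-TZVP//B3LYP-D3(BJ)/def2-SVP in the gas phase. The blind forecast of -27.0 kcal/mol for the reaction energy in electronic energy between the separate, relaxed molecules of the two sides at ωB97M-V/def2-TZVP//B3LYP-D3(BJ)/def2-SVP in the gas phase was 4.7 kcal/mol too high.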